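The forecaster thought at once of a cycloaddition between a four-carbon diene and an alkene that carries an amide group. The drawn structures show the frame of it. In the reaction `Cl/[CH:1]=[CH:5]\[CH:7]=[CH2:6].CN(C)C(=O)[CH:8]=[CH2:3]>>CN(C)C(=O)[C@H:8]1[C@H:1](Cl)[CH:5]=[CH:7][CH2:6][CH2:3]1`, C6-C3 forms and C1-C8 forms, and a six-membered carbocycle results in which the chlorine-bearing carbon C1 stands next to the amide-bearing carbon C8. Partner A is `[CH2:6]=[CH:7]/[CH:5]=[CH:1]\Cl`, which bears C1, C5, C6 and C7, and partner B is `[CH2:3]=[CH:8]C(=O)N(C)C`, which bears C3 and C8.

How long should each new bond be at the saddle point? The forecaster reasoned that the two ends of the alkene would not behave alike. It thought that C8 would be the more encumbered carbon of the alkene, since it carries the amide group. C3 was expected to be the freer end and the readier match for C6. The forecaster judged the chlorine on C1 to be a weak influence on the diene, and it thought that C1 would be encumbered as well. Both effects should leave C6-C3 the shorter contact and C1-C8 the longer one.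

How high should the barrier be? The forecaster argued that a tertiary amide would activate the alkene less than an ester or an aldehyde would. It reasoned that the diene would gain little from its chlorine, so the climb should lie toward the top of the range it assumed for alkenes of the acrylate kind. The dispersion correction was expected to pull the value down somewhat.

Where on the path should the saddle point lie? The forecaster pictured forming bonds that would still be long and a diene that would have changed its shape only slightly. Its guess was an early transition state.

Now to the optimised saddle point, where the reacting atoms form a ring of six atoms in the endo arrangement, with the amide carbonyl group s-cis to the reacting C3-C8 double bond. Its character is marked by a single imaginary frequency of 496i cm-1, and the path has a single stage.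

The contact between the two unsubstituted methylene ends comes up as a C6-C3 distance of 2.11 Å at the transition state. The forecast of 2.14 Å for C6-C3 came out 0.03 Å too long, which counts as a hit.

Between the two substituted carbons the geometry has a C1-C8 distance of 2.41 Å. For this second contact, the forecast of 2.42 Å for C1-C8 came out 0.01 Å too long, which counts as a hit.

What does it cost to get there? A word on conventions: energies are given in enthalpy at B3LYP-D3(BJ)/def2-TZVP//B3LYP-D3(BJ)/def2-SVP in the gas phase, unless something else is named, and a barrier is counted from the separated molecules. Splitting the electronic energy at the saddle point shows what each molecule pays for its change of shape: the electronic distortion energy of partner B at B3LYP-D3(BJ)/def2-SVP in the gas phase, 9.3 kcal/mol, is smaller than that of partner A, 23.6 kcal/mol. Set against these costs is an electronic interaction energy of -18.9 kcal/mol between the two distorted partners at the transition state at B3LYP-D3(BJ)/def2-SVP in the gas phase. The electronic climb itself is a barrier of 14.1 kcal/mol in electronic energy above the separated molecules at B3LYP-D3(BJ)/def2-SVP in the gas phase. For the climb that the two molecules face, the calculation gives a barrier of 19.6 kcal/mol in enthalpy above the separated molecules at B3LYP-D3(BJ)/def2-TZVP//B3LYP-D3(BJ)/def2-SVP in the gas phase. The blind forecast of 22.5 kcal/mol for the barrier in enthalpy above the separated molecules at B3LYP-D3(BJ)/def2-TZVP//B3LYP-D3(BJ)/def2-SVP in the gas phase came out 2.9 kcal/mol too high.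

On the far side of the saddle point lies the cyclohexene `CN(C)C(=O)[C@@H]1CCC=C[C@H]1Cl`, reached with a reaction energy of -36.4 kcal/mol in enthalpy between the separate, relaxed molecules of the two sides at B3LYP-D3(BJ)/def2-TZVP//B3LYP-D3(BJ)/def2-SVP in the gas phase.

How far have the bonds come at the saddle point? Here the bond orders are of Wiberg's kind, in the IAO basis and the charges are IAO charges, at B3LYP-D3(BJ)/def2-SVP. In these terms C6-C3 has covered 43% of the way to its product bond order at the transition state, and C1-C8 has covered 29% of the way to its product bond order. The four bonds of the old pi systems can be read alongside: the diene shows a bond order of 1.45 for C6-C7, a bond order of 1.39 for C7-C5 and a bond order of 1.50 for C5-C1. The alkene of partner B shows a bond order of 1.47 for C3-C8. Across the pair of new bonds, on average the two forming bonds stand at 36% of their change in bond order. As to the position of the saddle point on the path, the blind forecast that the transition state would be early holds: the transition state is early. For steps of this kind the more reliable ωB97M-V/def2-TZVP puts the reaction energy about 10 kcal/mol lower than B3LYP-D3(BJ)/def2-TZVP does, which would make it about -46 kcal/mol in enthalpy for this step. For steps of this kind ωB97M-V/def2-TZVP puts the barrier about 3 kcal/mol higher than B3LYP-D3(BJ)/def2-TZVP does.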